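`N[C:3]#[C:4][CH3:2].C[C:1]#[C:6]N`

The bonds that change in this case lie in a ring of six atoms, C1, C6, C3, C4, C2 and H2, assembled from two molecules of the same aminoalkyne, `CC#CN`. The labelled equation is `N[C:3]#[C:4][CH3:2].C[C:1]#[C:6]N>>C/[CH:1]=[C:6](\N)[C:3](N)=[C:4]=[CH2:2]`. One molecule, `N[C:3]#[C:4][CH3:2]`, supplies three carbons and a hydrogen of its methyl group to the ring. C3 bears the amino group, C4 is its triple-bond neighbour, and C2 is the methyl carbon that carries H2. The other molecule, `C[C:1]#[C:6]N`, supplies only its two alkyne carbons, the methyl-bearing C1 and the amino-bearing C6.

The product `[CH2:2]=[C:4]=[C:3](N)/[C:6](N)=[CH:1]/C` fixes what must happen. C6-C3 forms and joins the two molecules. C1-H2 forms, and C2-H2 breaks, so the hydrogen passes from one molecule to the other. C2-C4 rises to a double bond. C3-C4 goes from triple to double as drawn, and so does C6-C1. The outcome is an allene unit running from C2 through C4 to C3, attached at C3 to a new alkene.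

The drawn structures leave several matters open. How is the hydrogen placed between C2 and C1 at successive points of the path, and how long is C6-C3 at those points? Where on the path does the transition state lie? Do the bonds change in one stage or in several? How high is the barrier?

Two conventions are needed for what comes next: bond orders are Wiberg bond orders in the IAO basis and charges are IAO charges, and unless something else is named, an energy here is an electronic energy at B3LYP-D3(BJ)/def2-SVP in the gas phase, and a barrier is counted from the complex of the two partners.

On the reactant side of the path the thing to look at is H2, together with the distance between the two amino-bearing carbons. The calculation places a point there: 25% into the stretch of the path in which the bonds change, the electronic energy at B3LYP-D3(BJ)/def2-SVP in the gas phase stands at 30.0 kcal/mol above the complex of the two partners; C1-H2 is 1.69 Å long (bond order 0.15), C6-C3 is 2.35 Å long (0.16), C2-H2 is 1.16 Å long (0.77).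

The position of the saddle point comes next, and the calculation finds that the transition state comes at 38% of the stretch of the path in which the bonds change. In terms of bond progress, judged by how far the bond changes have come, the transition state is early. For the two new bonds there, C1-H2 and C6-C3 are about equally far along at the transition state. For the two bonds to the hydrogen, at the transition state, C2-H2 and C1-H2 are about equally far along. What the calculation shows about the sequence is limited to these statements and to one on the whole path: along the path the bonds change in one stage.

As to the height of the saddle point, the calculation gives a barrier of 33.2 kcal/mol in electronic energy above the complex of the two partners at B3LYP-D3(BJ)/def2-SVP in the gas phase. On the same geometries a second functional gives a barrier of 40.3 kcal/mol in electronic energy above the complex of the two partners at ωB97M-V/def2-TZVP//B3LYP-D3(BJ)/def2-SVP in the gas phase.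

Beyond the saddle point the same three bonds are the ones to inspect again, now on the product side, where the calculation shows this: 74% into the stretch of the path in which the bonds change, the electronic energy at B3LYP-D3(BJ)/def2-SVP in the gas phase stands at 4.0 kcal/mol above the complex of the two partners; C1-H2 is 1.10 Å long (bond order 0.84), C6-C3 is 1.77 Å long (0.83), C2-H2 is 1.74 Å long (0.09).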